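The bonds to be made and the bonds that lose order carry the atom labels of the reaction as drawn: `C[C:2](C#N)=[N+:6]=[N-:4].COC(=O)[C:5]#[N:8]>>COC(=O)[C:5]1=[N:8][N:4]=[N:6][C@@:2]1(C)C#N`. The step drawn here, read from left to right, is a 1,3-dipolar cycloaddition of a diazo compound to a nitrile.

The diazo compound `C[C:2](C#N)=[N+:6]=[N-:4]` has a chain of three atoms, C2, N6 and N4. C2 is double-bonded to N6, and N6 is double-bonded to the terminal N4; N6 carries the formal positive charge and N4 the formal negative charge. Beyond that chain, C2 bears two groups, a methyl group and a cyano group, and no hydrogen. The nitrile `COC(=O)[C:5]#[N:8]` has a triple bond between C5 and N8; C5 bears a methyl ester group, attached through its carbonyl carbon, and N8 bears nothing else. The cyano group on C2 carries no label, and none of its bonds changes.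

Two bonds form. C2-C5 joins the carbon end of the diazo chain to the carbon of the nitrile, and N4-N8 joins the terminal nitrogen to the nitrile nitrogen. C2-N6 drops to a single bond. C5-N8 passes from triple to double as drawn. At the saddle point the reacting atoms form a ring of five atoms.

New in the product is a five-membered ring of three nitrogens and two carbons. In it, C2 bears the methyl group, the cyano group and single bonds to C5 and N6, and it is drawn with a defined configuration. C5 bears the ester group and a double bond to N8. The formal charges are gone.

Both barriers are electronic energies in the gas phase, counted from the separated molecules, on geometries from B3LYP-D3(BJ)/def2-SVP. Between B3LYP/def2-SVP and B3LYP-D3(BJ)/def2-SVP this step's barrier moves by -7.0 kcal/mol: from 21.3 kcal/mol to 14.3 kcal/mol. In its class, 44 steps computed alike, the same change comes to -6.6 kcal/mol in the median and to between -8.7 kcal/mol and -5.2 kcal/mol in eight of ten: this step lies inside that span. For a next step of this class computed alike: add the class's median to the barrier at B3LYP/def2-SVP and allow for 2.1 kcal/mol: in eight of ten or more of these steps the sum lay that near the barrier at B3LYP-D3(BJ)/def2-SVP. On this step itself 21.3 kcal/mol with the median added gives 14.7 kcal/mol, 0.4 kcal/mol from the 14.3 kcal/mol at B3LYP-D3(BJ)/def2-SVP: within that allowance; without the median added the miss is 7.0 kcal/mol; this step is one of the 44 steps counted.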